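The forecaster's first thought went to what joins what in this step: `C[c:10]1[n:1][n:11][cH:9][n:4][n:8]1.C[Si](C)(C)[C:5]#[CH:6]>>C[Si](C)(C)[C:5]1=[CH:6][C@:10]2(C)[N:1]=[N:11][C@H:9]1[N:4]=[N:8]2`. The step drawn here, read from left to right, is a Diels-Alder reaction of an azine with an alkyne. Partner A is `C[c:10]1[n:1][n:11][cH:9][n:4][n:8]1`, which bears N1, N4, N8, C9, C10 and N11, and partner B is `[CH:6]#[C:5][Si](C)(C)C`, which bears C5 and C6. Two new carbon-carbon bonds must form, C10-C6 and C9-C5. C10 bears the methyl group, C9 a hydrogen, C5 the trimethylsilyl group and C6 a hydrogen.

What has to be known about the height of this step? The forecaster reasoned that a ring with only a methyl group and a hydrogen would have a lowest unoccupied orbital of no special depth. It thought an alkyne would be a reluctant partner. It also expected the ring to pay energy at the transition state for giving up its cyclic electron system. The forecaster concluded that these costs would set the barrier above the encounter complex.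

And what of the two new bonds? The forecaster reasoned that the silyl group on C5 would be the larger obstacle. It expected that group to polarize the triple bond and, probably mistakenly, to make C6 the more nucleophilic end, which in a silyl alkyne is usually the silicon-bearing carbon, here C5. It also expected C10 to have the larger coefficient in the acceptor orbital. The forecaster concluded that C10-C6 should be the more advanced bond and that C9-C5 should lag behind it. With both bonds partly formed and the ring still largely planar, the transition state should lie in the middle of the path.

Each of these claims needs its own test, and the structure comes before any energy. Is there one saddle point between the two ends, or a stop on the way? The optimised saddle point has a single imaginary frequency of 447i cm-1, and the path runs in one stage.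

How long is the bond on the methyl side at that point? The optimised structure has C10-C6 measuring 2.14 Å at the transition state. The forecast of 2.20 Å for C10-C6 was 0.06 Å too long, which counts as a hit.

The same question goes to the silyl side. There the saddle point has C9-C5 measuring 2.21 Å. The forecast of 2.42 Å for C9-C5 was 0.21 Å too long. C10-C6 at the transition state, 2.14 Å, is shorter than C9-C5, 2.21 Å. For scale, the path ends with C10-C6 measuring 1.49 Å at the product end of the path and C9-C5 measuring 1.50 Å.

A distance alone leaves open how much bonding exists. The next thing to ask for is the bonding at that point, and by bond order is meant the Wiberg bond order in the IAO basis, by charge the IAO charge. What has the ring of partner A done by then? Its nitrogen-nitrogen bonds show N8-N4 with a bond order of 1.59 at the transition state and N1-N11 with a bond order of 1.59. Around the methyl-bearing carbon stand C10-N8 with a bond order of 1.22 and C10-N1 with a bond order of 1.22. Around the opposite ring carbon stand N4-C9 with a bond order of 1.26 and N11-C9 with a bond order of 1.26. The triple bond of partner B has C6-C5 with a bond order of 2.50.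

How far have the two new bonds come? The bond order of C10-C6 at the transition state, 0.34, and that of C9-C5, 0.31, are about the same. C10-C6 has covered 33% of the way to its product bond order at the transition state, and C9-C5 has covered 31% of the way to its product bond order. The two forming bonds have made 32% of their change in bond order on average. C10-C6 and C9-C5 are about equally far along at the transition state. The blind forecast that the transition state would be central does not hold: the transition state is early.

Only now does energy come in. What follows is electronic energy at B3LYP-D3(BJ)/def2-SVP in the gas phase, with each barrier counted from the complex of the two partners, wherever nothing else is named. What does the saddle-point geometry cost each partner? The electronic distortion energy of partner B at B3LYP-D3(BJ)/def2-SVP in the gas phase, 9.2 kcal/mol, is smaller than that of partner A, 19.4 kcal/mol. Against that cost stands an electronic interaction energy of -17.3 kcal/mol between the two distorted partners at the transition state at B3LYP-D3(BJ)/def2-SVP in the gas phase. Which pair of frontier orbitals faces the narrower gap? The gap from the HOMO of partner A to the LUMO of partner B at B3LYP-D3(BJ)/def2-SVP, 7.0 eV, is larger than the gap from the HOMO of partner B to the LUMO of partner A at B3LYP-D3(BJ)/def2-SVP, 4.5 eV. At the close of the step stands a reaction energy of -30.0 kcal/mol at B3LYP-D3(BJ)/def2-SVP in the gas phase, in electronic energy, between the minima at the two ends of the path.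

How firm is the height of the step against a change of method? On the same structures, one basis change leads to an 18.3 kcal/mol barrier at B3LYP-D3(BJ)/def2-TZVP//B3LYP-D3(BJ)/def2-SVP in the gas phase, in electronic energy, above the complex of the two partners. A change of functional and basis brings an 18.0 kcal/mol barrier at M06-2X/6-311+G(d,p)//B3LYP-D3(BJ)/def2-SVP in the gas phase, in electronic energy, above the complex of the two partners. Another such change brings a 14.2 kcal/mol barrier at PBE0-D3(BJ)/def2-TZVP//B3LYP-D3(BJ)/def2-SVP in the gas phase, in electronic energy, above the complex of the two partners.

That leaves the height on which the forecast can be tested. The calculation has a 17.5 kcal/mol barrier at B3LYP-D3(BJ)/def2-SVP in the gas phase, in electronic energy, above the complex of the two partners. The blind forecast of 23.0 kcal/mol for the barrier in electronic energy above the complex of the two partners at B3LYP-D3(BJ)/def2-SVP in the gas phase was 5.5 kcal/mol too high.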